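I start where the forecaster started. The forecaster pictured a cyano group walking across a three-atom frame. I check that against the drawing. The reactant is `C/[N:6]=[C:8](\O)[C@@H:7](C)[C:1]#N` and the product is `C/[CH:7]=[C:8](/O)[N:6](C)[C:1]#N`. C1 is the cyano carbon. It sits on C7, the saturated carbon that also bears a methyl group. C7 is joined to C8, which carries the hydroxyl group, and C8 is doubly bonded to N6, which carries the other methyl group. In the product C1 sits on N6. That means N6-C1 forms and C7-C1 breaks. C8-N6 drops to a single bond and C7-C8 rises to a double bond. The hydroxyl group and both methyl groups stay where they are. The reacting atoms C7, C8, N6 and C1 close a ring of four atoms at the saddle point.

Now the forecaster's argument, before any number. The forecaster reasoned that such a four-centre shift would be electronically awkward for an ordinary alkyl group. It reasoned that a cyano group should ease the shift, since its carbon could carry negative charge. The forecaster pictured a cyanide-like fragment over a cationic frame, and it thought that the hydroxyl group and the nitrogen lone pair would support that frame. It expected this support to bring the barrier down, yet it expected the loss of the carbon-carbon bond to stay costly. On geometry, the forecaster pictured C1 bridging both ends of the frame. The two partial bonds should then be stretched to a like degree, with the bond to nitrogen expected to be the slightly shorter one. The forecaster judged reactant and product to be alike in stability, so the saddle point should lie in the middle of the path.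

I take the geometry before anything else. The optimised saddle point has N6-C1 measuring 1.45 Å at the transition state. For this bond, the forecast of 2.00 Å for N6-C1 was 0.55 Å too long. For scale, the bond ends as N6-C1 measuring 1.34 Å at the product end of the path. Next the bond that opens. It starts as C7-C1 measuring 1.47 Å at the reactant end of the path. The saddle point shows C7-C1 measuring 1.92 Å at the transition state. The forecast of 2.08 Å for C7-C1 was 0.16 Å too long.

Now I need an energy, and a convention for it: the level is ωB97M-V/def2-TZVP//B3LYP-D3(BJ)/def2-SVP in the gas phase and the energies are given in electronic energy, unless something else is named; a barrier is counted from the minimum at the reactant end of the path. The calculation gives a 64.3 kcal/mol barrier in electronic energy above the minimum at the reactant end of the path at ωB97M-V/def2-TZVP//B3LYP-D3(BJ)/def2-SVP in the gas phase. On the height of this climb, the blind forecast of 46.0 kcal/mol for the barrier in electronic energy above the minimum at the reactant end of the path at ωB97M-V/def2-TZVP//B3LYP-D3(BJ)/def2-SVP in the gas phase was 18.3 kcal/mol too low. The two ends of the path are linked by a reaction energy in electronic energy between the minima at the two ends of the path at ωB97M-V/def2-TZVP//B3LYP-D3(BJ)/def2-SVP in the gas phase that comes to 14.1 kcal/mol.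

What remains is where on the path the saddle point sits. I need bond orders for that, and a note on them: charges are IAO charges and bond orders are Wiberg bond orders in the IAO basis, at B3LYP-D3(BJ)/def2-SVP. In the computed structure, N6-C1 stands at 76% of its change in bond order at the transition state, and C7-C1 stands at 53% of its change in bond order. Across both, on average the two forming and breaking bonds stand at 65% of their change in bond order. As to position, the blind forecast that the transition state would be central does not hold: the transition state is late.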